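We start at the groups beside the moving bond. In `C(Nc1[c:4](cc(s1)C(C)(C)C)[C:1](=[O:5])[N:3]1[CH2:2]C(=O)NC[CH2:6]1)(=O)Nc1ccc(Cl)cc1`, molecule A, the carbonyl carbon C1 carries the thiophene carbon C4, whose ring neighbour bears a urea, and the nitrogen N3 sits in a piperazinone ring between the methylenes C2 and C6. In `c1(N)c2cc(OC)c(OC)cc2nc(N2C[CH2:10][N:11]([CH2:8]C2)[C:7](/[C:9](=C/c2ccccc2)F)=[O:12])n1`, molecule B, the carbonyl carbon C7 carries the alkene carbon C9, which bears fluorine, and the nitrogen N11 sits in a piperazine ring between the methylenes C10 and C8. In each the step is a turn about the carbon-nitrogen bond in a tertiary amide. At the moving part we see the same frame twice: a carbonyl carbon on an unsaturated carbon, and a ring nitrogen between two methylenes. A neural network potential named OrbMol v2 yielded the energies and structures. Here is what separates them at that spot: one carbon is part of an aromatic ring and the other part of an alkene, and in molecule A, C2 stands beside the ring carbonyl while C6 stands beside a plain methylene. These molecules differ in more than the groups next to the axis. Out on the thiophene of molecule A we find a tert-butyl group and a chlorophenyl ring at the end of the urea, while molecule B has a phenyl on its alkene and an aminodimethoxyquinazoline on the far piperazine nitrogen.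

We take the piperazinone amide first and follow its carbonyl oxygen. The side of O5 of molecule A is held by C6 in the form it leaves and by C2 in the form it reaches. A turn about C4-C1 of molecule A comes with the motion. In the form it leaves C1-N3 of molecule A is 1.37 Å, at the transition state 1.44 Å, in the form it reaches 1.38 Å. Barriers start from the starting minimum, as gas-phase electronic energy. On that scale we write down an 11.8 kcal/mol barrier for molecule A. A single starting conformer stands behind each barrier. The end of molecule A lies 1.5 kcal/mol above the start. The potential aims to copy ωB97M-V/def2-TZVPD.

Now we move across the board to the piperazine amide. C10 and C8 of molecule B trade places: C10 is on the side of O12 in the form it leaves, C8 in the form it reaches. The drawing makes C10 and C8 of molecule B equivalent: the two ends differ only in how the rest is folded. C7-C9 of molecule B turns as well on the way. C7-N11 of molecule B reads 1.43 Å in the transition state, against 1.35 Å in the form it leaves and 1.36 Å in the form it reaches. On the energy axis we mark a saddle point 17.2 kcal/mol above the start for molecule B. End minus start of molecule B comes to 0.8 kcal/mol, and the two count as level. Each molecule has a single located transition state here, and others may exist. We now put the two profiles side by side. The barrier of molecule B is 5.4 kcal/mol higher than that of molecule A.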